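Every member of this series has an acylated amidine core, drawn here for the isopropyl member as `CC/[N:1]=[C:8](\C)[N:7]([C:6](C)=O)C(C)C`. An ethyl group sits on N1, a methyl group sits on C8, and N7 carries the acetyl group with carbonyl carbon C6 as well as the group that varies. The step as drawn is `CC/[N:1]=[C:8](\C)[N:7](C(C)C)[C:6](C)=O>>CC[N:1](/[C:8](C)=[N:7]/C(C)C)[C:6](C)=O`. The acetyl group moves from one nitrogen to the other: C6-N1 forms and C6-N7 breaks. In the drawing, C8-N1 drops to a single bond and N7-C8 rises to a double bond.

The variation therefore sits directly on a reacting atom, the nitrogen that gives up the acetyl group. Two members attach a furan ring to N7: the 2-furyl member, `CC/[N:1]=[C:8](\C)[N:7]([C:6](C)=O)c1ccco1`, and the 3-furyl member, `CC/[N:1]=[C:8](\C)[N:7]([C:6](C)=O)c1ccoc1`. In the 2-furyl member the ring carbon bound to N7 is also bound to the ring oxygen, and in the 3-furyl member it is bound to two ring carbons. The other two members attach an open chain. The isopropyl group joins N7 through a carbon bearing two methyl groups. The (methoxycarbonyl)methyl member, `CC/N=C(\C)N(CC(=O)OC)C(C)=O`, joins it through a methylene that carries the ester group.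

The forecaster reasoned that the barrier would depend mostly on how willing N7 would be to give up the acetyl group and how electrophilic C6 would be. It reasoned that a group pulling electron density away from N7 would help in both respects. The forecaster expected that the 2-furyl group would conjugate directly with the lone pair on N7, withdraw most strongly and give the lowest barrier. The forecaster expected the 3-furyl group to act less effectively and come second, since its point of attachment would communicate more weakly with the ring oxygen. The forecaster judged that the (methoxycarbonyl)methyl group would withdraw only inductively through its methylene and would come third. The isopropyl group was thought to be a donor that would make N7 a poor leaving group and give the highest barrier.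

Barriers are counted from the reactant at its lowest located minimum; unless something else is named they are given in electronic energy, in the gas phase, at ωB97M-V/def2-TZVP//B3LYP-D3(BJ)/def2-SVP. The blind forecast that the barriers would rise in the order the 2-furyl member, the 3-furyl member, the (methoxycarbonyl)methyl member and the isopropyl member does not hold: in rising order of the barrier in electronic energy above the reactant at its lowest located minimum at ωB97M-V/def2-TZVP//B3LYP-D3(BJ)/def2-SVP in the gas phase: the 2-furyl member, 27.8 kcal/mol, and the 3-furyl member, 27.9 kcal/mol, and the isopropyl member, 28.1 kcal/mol, about the same; the (methoxycarbonyl)methyl member, 31.0 kcal/mol. The series spans a range of 3.2 kcal/mol between the lowest and the highest value of the barrier in electronic energy above the reactant at its lowest located minimum at ωB97M-V/def2-TZVP//B3LYP-D3(BJ)/def2-SVP in the gas phase in the series. Beside it stands a range of 5.6 kcal/mol between the lowest and the highest value of the barrier in electronic energy above the reactant at its lowest located minimum at B3LYP-D3(BJ)/def2-SVP in the gas phase in the series.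

What else changes from member to member? The reaction energy comes first. In rising order of the reaction energy in electronic energy between the separate, relaxed molecules of the two sides at ωB97M-V/def2-TZVP//B3LYP-D3(BJ)/def2-SVP in the gas phase: the 2-furyl member, -4.0 kcal/mol, and the 3-furyl member, -4.0 kcal/mol, and the isopropyl member, -3.2 kcal/mol, about the same; the (methoxycarbonyl)methyl member, 0.1 kcal/mol.

And the two bonds at the transition state? In rising order of the length of C6-N1 at the transition state: the isopropyl member, 1.67 Å; the (methoxycarbonyl)methyl member, 1.75 Å, and the 3-furyl member, 1.77 Å, about the same; the 2-furyl member, 1.81 Å. In rising order of the length of C6-N7 at the transition state: the (methoxycarbonyl)methyl member, 1.69 Å, and the 3-furyl member, 1.70 Å, and the 2-furyl member, 1.72 Å, about the same; the isopropyl member, 1.76 Å.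

By bond order is meant the Wiberg bond order in the IAO basis, at B3LYP-D3(BJ)/def2-SVP. On that measure, in rising order of the mean share of their change in bond order that the forming and breaking bonds have made at the transition state: the 2-furyl member, 45%, and the (methoxycarbonyl)methyl member, 47%, and the 3-furyl member, 48%, about the same; the isopropyl member, 55%. The transition state is central in all four members.

How evenly do the two bonds change? The furan members have a synchronicity of 0.98 at the transition state of the 2-furyl member and a synchronicity of 0.98 at the transition state of the 3-furyl member. The open-chain members have a synchronicity of 0.96 at the transition state of the isopropyl member and a synchronicity of 0.96 at the transition state of the (methoxycarbonyl)methyl member. C6-N1 and C6-N7 are about equally far along at the transition state of the isopropyl member.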